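In the reaction `c1cncc([C:3]2=[CH:1][CH2:6][CH2:8]2)c1>>c1cncc([C:3]([CH:1]=[CH2:6])=[CH2:8])c1`, no bond has to be made and the one bond to be broken is C8-C6.

The step drawn here, read from left to right, is an electrocyclic ring opening of a cyclobutene.

What is the starting molecule? It is a cyclobutene with a pyridine ring on one of its alkene carbons. The four-membered ring runs C3, C1, C6, C8 and back to C3. Its one double bond lies between C3 and C1. C6 and C8 are the two saturated ring carbons, joined to each other by a single bond.

Which bond is lost outright? That is C8-C6, the ring bond between the two methylene carbons. It is the one bond that breaks, and no new connection between two atoms forms anywhere in the step.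

What happens to the other three bonds of the ring? C8-C3 rises to a double bond. C1-C6 rises to a double bond. C3-C1 drops to a single bond. All four bonds that change belong to the four-membered ring, and the pyridine ring has no bond on this list.

What sits at the reacting atoms? C3 carries the pyridine ring, attached through a ring carbon with one carbon between it and the nitrogen. C1 carries one hydrogen, and C6 and C8 carry two hydrogens each.

What is new in the product? It is an open-chain diene, with the four-membered ring gone. C6 and C8 are now two separate methylene ends, C1 bears its one hydrogen in the chain, and C3 bears the pyridine ring at the branch point.

Electronic energies in the gas phase, barriers from the reactant at its lowest located minimum; both levels on geometries from B3LYP-D3(BJ)/def2-SVP.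

Between M06-2X/def2-TZVP and ωB97M-V/def2-TZVP this step's barrier moves by 0.0 kcal/mol: from 37.0 kcal/mol to 37.0 kcal/mol.

That move has a median of +0.3 kcal/mol in its class (208 steps computed alike) and runs from 0.0 kcal/mol to +0.9 kcal/mol in eight of ten: this step lies at the lower edge of that span.

The class's median move, +0.3 kcal/mol, is small: what counts on a next step of this class computed alike is the allowance: the barrier at M06-2X/def2-TZVP with the median added came within 0.6 kcal/mol of the barrier at ωB97M-V/def2-TZVP in eight of ten or more of these steps.

Tried on this step: 37.3 kcal/mol expected, 37.0 kcal/mol found at ωB97M-V/def2-TZVP: off by 0.3 kcal/mol, inside the allowance.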